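Which bonds change in `O=[N+]([O-])c1ccc([C:4](=[S:9])[O:7][c:2]2ccccc2)cc1>>O=[N+]([O-])c1ccc([C:4]([S:9][c:2]2ccccc2)=[O:7])cc1`, and how high is the barrier for that change?

Start with the two bonds that the drawing asks for: C2-S9 has to be made and C2-O7 has to be broken. The step drawn here, read from left to right, is a 1,3 shift of an aryl group from oxygen to sulfur in O-aryl thiono compounds. Now take the reactant around its reacting atoms. C4 is the carbon at the centre of the change: it carries a double bond to S9, a single bond to O7 and a single bond to a benzene ring. That ring bears a nitro group at the position opposite C4. S9 has C4 as its one neighbour, and nothing else is attached to it. O7 has two neighbours, C4 and C2, and it is the one atom joining C4 to the second ring. C2 belongs to that second ring, an unsubstituted phenyl group; its two ring neighbours are carbons bearing hydrogen, and O7 is its third partner. O7 and S9 are both bonded to C4, so the phenyl group passes between two neighbours of the same carbon, and C2 is the atom that changes partner. In the product, the new C2-S9 bond makes S9 the bridge between C4 and the phenyl group. O7 is bonded to C4 alone: O7-C4 rises to a double bond, and C4-S9 drops to a single bond. Both barriers are electronic energies in the gas phase, counted from the reactant at its lowest located minimum, on geometries from B3LYP-D3(BJ)/def2-SVP. This step's barrier is 43.0 kcal/mol at B3LYP/def2-SVP and 42.7 kcal/mol at B3LYP-D3(BJ)/def2-SVP: it moves by -0.3 kcal/mol. Computed alike, 253 steps of its class show a median move of -0.2 kcal/mol; eight of ten are found in the span from -0.5 kcal/mol to +0.3 kcal/mol: this step lies inside that span. At -0.2 kcal/mol the class's median move adds little, so the allowance matters most; take what B3LYP/def2-SVP gives for the barrier of a next step computed alike, add the class's median, and the result estimates the B3LYP-D3(BJ)/def2-SVP barrier within an allowance of 0.5 kcal/mol: eight of ten or more of the steps counted came within the allowance. Left as it stands, this step's 43.0 kcal/mol at B3LYP/def2-SVP lies 0.3 kcal/mol from its barrier at B3LYP-D3(BJ)/def2-SVP; once the median is added the distance is 0.1 kcal/mol (the sum: 42.8 kcal/mol): within the allowance. This step belongs to the 253 steps counted.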